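I start with the drawing, `N[O:8][C:5](=[O:3])[C:4](O)=[CH2:7]`. C5 is a carbonyl carbon. It carries O3 by a double bond and O8 by a single bond, and O8 bears an amino group. C5 is also joined to C4. C4 holds a hydroxyl group and is doubly bonded to C7, a terminal methylene carbon. So O8 sits two bonds from C4 and C7 is bonded directly to it, on the opposite side.

Now the product, `N[O:8][CH2:7][C:4](O)=[C:5]=[O:3]`. O8 has left C5 and is attached to C7. I go through the bonds one at a time. C5-O8 breaks. C7-O8 forms. C4-C7 drops to a single bond. C5-C4 rises to a double bond. C5 keeps O3 and is now doubly bonded on both sides. The amino group stays on O8 and the hydroxyl group stays on C4 throughout. The whole change is `N[O:8][C:5](=[O:3])[C:4](O)=[CH2:7]>>N[O:8][CH2:7][C:4](O)=[C:5]=[O:3]`.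

Which atoms have to come together at the saddle point? O8 moves from C5 to C7, and C4 links those two carbons. At the saddle point the reacting atoms C5, C4, C7 and O8 form a ring of four atoms.

I need a convention before any energy: the level is B3LYP-D3(BJ)/def2-SVP in the gas phase and the energies are given in electronic energy, unless something else is named; a barrier is counted from the minimum at the reactant end of the path. The saddle point and the minima on both sides were optimised there. The other levels are single points on those geometries.

What is open? How far does the barrier move when the level changes? Which way does each change go? And how high is the barrier at each level?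

I take the shifts in turn, starting with the same functional and basis set, dispersion term removed. The calculation gives that going from B3LYP-D3(BJ)/def2-SVP to B3LYP/def2-SVP//B3LYP-D3(BJ)/def2-SVP, in electronic energy in the gas phase, moves the barrier, counted from the minimum at the reactant end of the path, by 0.2 kcal/mol, which counts as about the same.

I move on to another level. Here the calculation gives that going from B3LYP-D3(BJ)/def2-SVP to M06-2X/def2-TZVP//B3LYP-D3(BJ)/def2-SVP, in electronic energy in the gas phase, raises the barrier, counted from the minimum at the reactant end of the path, by 5.0 kcal/mol.

One level remains. For it the calculation gives that going from B3LYP-D3(BJ)/def2-SVP to ωB97M-V/def2-TZVP//B3LYP-D3(BJ)/def2-SVP, in electronic energy in the gas phase, raises the barrier, counted from the minimum at the reactant end of the path, by 2.4 kcal/mol.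

Now the barriers themselves, in the same order. According to the calculations, the barrier in electronic energy above the minimum at the reactant end of the path in the gas phase, always with the saddle point and the minima on both sides as optimised at B3LYP-D3(BJ)/def2-SVP, comes to 72.7 kcal/mol at B3LYP-D3(BJ)/def2-SVP, 72.9 kcal/mol at B3LYP/def2-SVP, 77.7 kcal/mol at M06-2X/def2-TZVP and 75.1 kcal/mol at ωB97M-V/def2-TZVP.

The reaction energies get their own turn. How does the product minimum stand against the reactant minimum? At the geometry's own level the calculation gives a reaction energy in electronic energy between the minima at the two ends of the path at B3LYP-D3(BJ)/def2-SVP in the gas phase that comes to 41.1 kcal/mol. With the dispersion term removed the calculation gives a reaction energy in electronic energy between the minima at the two ends of the path at B3LYP/def2-SVP//B3LYP-D3(BJ)/def2-SVP in the gas phase that comes to 41.1 kcal/mol. The next single point gives a reaction energy in electronic energy between the minima at the two ends of the path at M06-2X/def2-TZVP//B3LYP-D3(BJ)/def2-SVP in the gas phase that comes to 38.8 kcal/mol. The remaining single point gives a reaction energy in electronic energy between the minima at the two ends of the path at ωB97M-V/def2-TZVP//B3LYP-D3(BJ)/def2-SVP in the gas phase that comes to 39.6 kcal/mol.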